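`C[CH3:5].C[C@H:6]1N[C@@H](N)C[O:4]1`

Student's question: ethane meets this ring compound and the ring opens, so how high is the barrier, and what margin do I keep on a further step of this sort?

Take the ring of atoms in which the bonds change: C5, H5, O4 and C6 form a ring of four atoms at the saddle point of `C[CH3:5].C[C@H:6]1N[C@@H](N)C[O:4]1>>C[CH2:5][CH:6](C)NC(N)C[OH:4]`. A carbon-carbon bond forms, a hydrogen-oxygen bond forms, a carbon-hydrogen bond breaks and a carbon-oxygen bond breaks: this pattern the step shares with the other members of its class, steps that start from two molecules, all from a public data set, all recomputed at one level. For the class it counts which bonds change and which of them share an atom, nothing else in the molecules; no member has more than 10 non-hydrogen atoms.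

Let us go through the drawing patiently. One molecule is ethane: C5 is one of its two methyl carbons, bonded to the other one, and H5 is a hydrogen on C5. The other molecule is a saturated five-membered ring of one oxygen, one nitrogen and three carbons. O4 is the ring oxygen, bonded to C6 and to a ring methylene carbon. C6 is the ring carbon between O4 and the ring nitrogen, and it bears a methyl group and one hydrogen. The ring carbon on the far side of that nitrogen bears an amino group, and both of these substituted ring carbons are stereocentres as drawn. Now the changes. C5-H5 breaks and O4-H5 forms. C6-O4 breaks, which opens the ring, and C6-C5 forms. The product is an open chain in which C6 now bears an ethyl group and a methyl group, and O4 is a hydroxyl oxygen carrying the former H5.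

The two barriers told here count from the separated molecules; in this class two molecules meet at the saddle point; all at B3LYP-D3(BJ)/def2-SVP in the gas phase, the geometries and harmonic frequencies too. The zero-point energy is the vibrational energy left at absolute zero; the saddle point's share less the starting point's is added to the electronic barrier. -3.2 kcal/mol: that is the correction of this step, whose barrier is 61.1 kcal/mol in electronic energy and 57.9 kcal/mol with zero-point energy. Over 71 counted steps of the class: a median correction of -3.0 kcal/mol, -4.0 kcal/mol to -2.1 kcal/mol for four in five; this step's correction lies inside that range. An estimate for a further step of the class: its electronic barrier with 3.0 kcal/mol taken off, give or take 1.0 kcal/mol; at least four counted steps in five bear that out. The rule's answer for this step is 58.1 kcal/mol, the calculated barrier 57.9 kcal/mol; they part by 0.2 kcal/mol: inside the margin. With the geometries unchanged, a better level, ωB97M-V/def2-TZVP, gives this step an electronic barrier of 69.5 kcal/mol.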